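Bonds to make in `N#CC[C:7]#[N+:2][S-:3].C/[CH:9]=[N:4]/C>>C[C@@H:9]1[C:7](CC#N)=[N:2][S:3][N:4]1C`: C7-C9, carbon to carbon, and S3-N4, sulfur to nitrogen; no bond between any two atoms is gone on the right. As drawn, from left to right, this step is a 1,3-dipolar cycloaddition of a nitrile sulfide to an imine. This way round is one of two ways in which these two partners could add; calculation alone does not settle which way such partners take in an experiment. On the left, the nitrile sulfide is `N#CC[C:7]#[N+:2][S-:3]`. C7 carries a cyanomethyl group and a triple bond to N2, N2 carries the formal plus charge, and S3, at the end of the chain, carries the formal minus charge. Its partner is the imine `C/[CH:9]=[N:4]/C`. C9 holds a methyl group and one hydrogen, N4 holds a methyl group, and C9-N4 is a double bond, drawn E. The right side is one neutral molecule, `C[C@@H:9]1[C:7](CC#N)=[N:2][S:3][N:4]1C`, with a five-membered ring of C9, C7, N2, S3 and N4. In it, C7-N2 is a double bond and C9-N4 drops to a single bond. Neither N2 nor S3 carries a formal charge on this side. C9 has four different neighbours, namely its methyl group, its hydrogen, C7 and N4, and is drawn as a stereocentre of one configuration. N4 has three neighbours: C9, S3 and its methyl carbon. Both levels are run on one set of geometries, from B3LYP-D3(BJ)/def2-SVP; each reaction energy is taken between the separate, relaxed molecules of the two sides; electronic energies in the gas phase are used throughout. The reaction energy of this step is -34.1 kcal/mol at B3LYP-D3(BJ)/def2-SVP, -43.9 kcal/mol at ωB97M-V/def2-TZVP: a shift of -9.8 kcal/mol. Over 69 counted steps of this class, the shift has its median at -5.4 kcal/mol; -6.8 kcal/mol to -4.4 kcal/mol holds eight of ten; this step is not among those counted; it lies under that span. On a further step of the class, the class's rule gives that step's reaction energy at ωB97M-V/def2-TZVP as the one at B3LYP-D3(BJ)/def2-SVP less 5.4 kcal/mol, with a margin of 1.4 kcal/mol, as far as that span reaches from the median; what the margin covers is the shift's spread among the counted steps, not the error of either level. For this step the rule yields -34.1 kcal/mol less 5.4 kcal/mol, that is -39.5 kcal/mol; the calculation at ωB97M-V/def2-TZVP has -43.9 kcal/mol, 4.4 kcal/mol away, outside the margin.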